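`[c:3]1([c:5]([cH:8]c(cc1)Cl)-[c:9]1[n:1]([CH3:7])cc[n:2]1)O[c:4]1c(cc(S(Nc2nccs2)(=O)=O)cc1)C#N`

A benzene ring joined through the single bond C9-C5 to an imidazole ring lies at the centre of case A, `[c:3]1([c:5]([cH:8]c(cc1)Cl)-[c:9]1[n:1]([CH3:7])cc[n:2]1)O[c:4]1c(cc(S(Nc2nccs2)(=O)=O)cc1)C#N`, and the same benzene ring carries a chlorine atom and an ether link to a further benzene ring, which bears a cyano group and a sulfonamide group ending in a thiazole ring. In case B, `[cH:12]1[c:18]([c:13]([O:15]CC2[NH:17]CCN=2)ccc1)-[c:14]1[n:19]ccc[c:11]1[CH3:16]`, a benzene ring is joined through C14-C18 to a pyridine ring, and O15 leads through a methylene group to a dihydroimidazole ring. The origin of both energies and geometries is the neural network potential OrbMol v2. Next to the axis of case A, N1 bears a methyl group, N2 is bare, C3 bears an ether oxygen and C8 bears a hydrogen. Around C14-C18 of case B, C11 bears a methyl group, N19 is bare, C13 bears an ether oxygen and C12 bears a hydrogen. The same kinds of neighbour flank both axes; what differs at the axis is the ring carrying the methyl group, an imidazole in case A and a pyridine in case B. In each the step is a rotation around the bond between two aromatic rings, by way of the flat form. The imidazole ring turns as a unit about C9-C5, and its methyl group travels with it. Going through the plane brings N1 of case A past C8 and N2 past C3. The angle between the two ring planes of case A reads 1° at the top, against about 65° at the outset and about 55° at the finish, and the torsion angle N1-C9-C5-C3 of case A is -179° at the top. H7 belongs to the methyl group on N1, and H8 sits on C8. On the edge where N1 of case A faces C8, the closest contact at the top is H7···H8 at 2.07 Å, and where N2 of case A passes C3, N2···C4 closes to 2.70 Å at the top. C9-C5 of case A goes from 1.48 Å at the outset to 1.48 Å at the top and to 1.47 Å at the finish, and the angle C9-C5-C3 of case A is 120° at the outset, 122° at the top and 121° at the finish. The zero is the first minimum, with gas-phase electronic energy. The turn crosses a saddle point 9.8 kcal/mol above the start for case A and leaves a barrier of 5.5 kcal/mol for the way back of case A. One starting conformer of each molecule was followed. Counted from the start, the final form of case A is 4.3 kcal/mol higher. The potential was built to copy ωB97M-V with def2-TZVPD. The pyridine ring makes the same passage about C14-C18. At the top C11 of case B faces C12 and N19 faces C13. At the top the twist of one ring against the other of case B comes to 4°; it is about 65° at the outset and about 75° at the finish. At the top, where C11 of case B meets C12, H16···H12 is down to 1.93 Å. H17 stands on a ring nitrogen of the dihydroimidazole, and N19 is the pyridine nitrogen. The contact H17···N19 of case B moves from 2.1 Å through 2.2 Å at the top to 5.6 Å, and the group joined through C13-O15 of case B turns as well. Crossing the top takes a barrier of 16.4 kcal/mol for case B. A single saddle point was located per molecule, and more may exist. Counted from the start, the final form of case B is 4.0 kcal/mol higher. The barrier of case B is 6.6 kcal/mol higher than that of case A. Case A ends in a sulfonamide group and a thiazole ring, whereas case B ends in a dihydroimidazole ring. The molecules differ in more than the groups beside the axis.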